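`FC(F)(F)O/[C:8](=[CH:6]/[CH:3]=[CH2:4])[CH:5]=[CH2:2]>>FC(F)(F)O[C:8]1=[CH:5][CH2:2][CH2:4][CH:3]=[CH:6]1`

`N#Cc1cccc(/[C:8](=[CH:6]/[CH:3]=[CH2:4])[CH:5]=[CH2:2])c1>>N#Cc1cccc([C:8]2=[CH:5][CH2:2][CH2:4][CH:3]=[CH:6]2)c1`

The pair shown is made of two reactions of a single class: from left to right as drawn, a 6 pi electrocyclic ring closure each time.

Both reactions are drawn on the same chain of six carbon atoms, and the same labels mark it in each. In the trifluoromethoxy member and the 3-cyanophenyl member alike, the left-hand side is that open chain with three double bonds, at C4-C3, C6-C8 and C5-C2, and with C4 and C2 as its two methylene ends. The right-hand side of each is a ring of six carbon atoms with two double bonds. It has one bond that the left-hand side lacks: C4-C2 forms, joining the two ends of the chain. No link between atoms is gone. C3-C6 and C8-C5 each rise to a double bond, and C4-C3, C6-C8 and C5-C2 each drop to a single bond. The one group that is changed stands on C8: in the trifluoromethoxy member a trifluoromethoxy group, bonded through its oxygen, and in the 3-cyanophenyl member a 3-cyanophenyl group, bonded through a ring carbon. C8 is itself an atom whose bonds change, doubly bonded to C6 on the left-hand side and to C5 on the right-hand side. C5 separates it from C2, and C6 and C3 separate it from C4.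

Lower means further towards the negative; at 1.0 kcal/mol or less apart, two reaction energies are too close to call; only the level changes; the reaction energies stay electronic and in the gas phase; both reaction energies are defined alike: the difference between the reactant and the product, each at its lowest located minimum, with the left-hand side subtracted; reactants and products keep the structures optimised at B3LYP-D3(BJ)/def2-SVP, at whichever level their energy is computed.

For the reaction energy at B3LYP-D3(BJ)/def2-SVP the calculation returns -17.2 kcal/mol for the trifluoromethoxy member and -18.8 kcal/mol for the 3-cyanophenyl member; the difference comes to 1.6 kcal/mol, and the lower value belongs to the 3-cyanophenyl member.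

Taken at B3LYP-D3(BJ)/def2-TZVP, the reaction energy is -14.3 kcal/mol in the trifluoromethoxy member's case and -15.5 kcal/mol in the 3-cyanophenyl member's; the 3-cyanophenyl member's reaction energy is the lower of the two, by 1.2 kcal/mol.

The difference, the 3-cyanophenyl member's reaction energy less the trifluoromethoxy member's, is itself a reaction energy: that of a formal exchange, the 3-cyanophenyl member's reaction run forwards and the trifluoromethoxy member's run backwards.

Between B3LYP-D3(BJ)/def2-SVP and B3LYP-D3(BJ)/def2-TZVP the shifts in reaction energy are +2.9 kcal/mol for the trifluoromethoxy member, +3.3 kcal/mol for the 3-cyanophenyl member; the difference between the two changes by 0.4 kcal/mol, from -1.6 kcal/mol to -1.2 kcal/mol.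

For this class the count runs over 108 pairs, which draw on 88 reactions: by size, reaction energies shift by 3.0 kcal/mol in the median and differences change by 0.5 kcal/mol; eight in ten differences change by no more than 0.8 kcal/mol; 81 pairs can be ranked at B3LYP-D3(BJ)/def2-SVP, and at B3LYP-D3(BJ)/def2-TZVP the ranking is unchanged in 63, reversed in none and lost, as too close, in 18; this pair was itself counted.

If a further pair from the class is to be judged, no correction is applied: the difference at B3LYP-D3(BJ)/def2-SVP is taken over at B3LYP-D3(BJ)/def2-TZVP, and eight times out of ten that misses by 0.8 kcal/mol or less; of the 81 ranked pairs the ranking survives in 63; one reaction energy alone shifts by 3.0 kcal/mol in the median, at least double the 0.5 kcal/mol of a difference; agreement between the two settings is counted; the accuracy of either level is a separate matter.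

For this pair the rule is off by 0.4 kcal/mol, a miss within the 0.8 kcal/mol that covers eight pairs in ten; and the 3-cyanophenyl member keeps the lower reaction energy from B3LYP-D3(BJ)/def2-SVP to B3LYP-D3(BJ)/def2-TZVP.

How often such an estimate holds was counted on some computed cases of the class; for further cases it may hold less often.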